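`COC(=O)[C:7]1=[CH:2]CC[CH:3]=[CH:8]1.[CH2:6]=[O:4]`

What does the barrier of one cycloaddition do when the group on C7 of the diene is exchanged, methoxycarbonyl in one member and methyl in the other?

Where does that group sit relative to the reacting atoms? The methoxycarbonyl member runs as `COC(=O)[C:7]1=[CH:2]CC[CH:3]=[CH:8]1.[CH2:6]=[O:4]>>COC(=O)[C:7]1=[CH:8][C@H:3]2CC[C@@H:2]1[CH2:6][O:4]2`, and the methyl member as `C[C:7]1=[CH:2]CC[CH:3]=[CH:8]1.[CH2:6]=[O:4]>>C[C:7]1=[CH:8][C@@H:3]2CC[C@H:2]1[CH2:6][O:4]2`. Each diene is a six-membered ring, and its partner is formaldehyde. Two bonds form: C2-C6 closes onto the carbon of formaldehyde, and C3-O4 closes onto its oxygen. In the same step C6-O4, C2-C7 and C8-C3 each drop to a single bond, and C7-C8 rises to a double bond. C7 takes on no new partner. It is bonded directly to C2, and C8 lies between C7 and C3. The varied group therefore sits on an atom that gains no new bond, next to an atom that gains one.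

Two questions are now open. Does the exchange touch the barrier at all? And does it touch C2-C6 and C3-O4 alike?

Take the barrier. Energies are given in electronic energy at ωB97M-V/def2-TZVP//B3LYP-D3(BJ)/def2-SVP in the gas phase, unless something else is named, and a barrier is counted from the separated molecules. In the calculation, going from the methyl member to the methoxycarbonyl member raises the barrier in electronic energy above the separated molecules at ωB97M-V/def2-TZVP//B3LYP-D3(BJ)/def2-SVP in the gas phase by 1.6 kcal/mol, from 19.4 kcal/mol to 21.0 kcal/mol.

What do the two transition states look like? Charges are IAO charges and bond orders are Wiberg bond orders in the IAO basis, at B3LYP-D3(BJ)/def2-SVP. The group stands beside C2, so the bond to ask about is C2-C6, and then C3-O4. Which of these two has come further in each member? At the transition state of the methoxycarbonyl member, C2-C6 is further along than C3-O4, and C2-C6 is further along than C3-O4 at the transition state of the methyl member. Where on the path do the two saddle points stand? The transition state is early in both members. Side by side, the two members are about the same in the share of its change in bond order that C2-C6 has made, the share of its change in bond order that C3-O4 has made, the charge on C3 and the charge on C6, all at the transition state.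

That leaves two reacting atoms. What charge sits on C2, the carbon beside the varied group? The charge on C2 at the transition state of the methyl member, -0.14 e, is more negative than that at the transition state of the methoxycarbonyl member, -0.11 e. And on O4, the atom of formaldehyde that closes onto C3? The charge on O4 at the transition state of the methoxycarbonyl member, -0.44 e, is more positive than that at the transition state of the methyl member, -0.47 e.

Where does the step end? Each product keeps C7-C8 as the one double bond of the new ring, with the varied group still on C7, and a bridge of C6 and O4 joins C2 to C3. For the whole step, the reaction energy in electronic energy between the separate, relaxed molecules of the two sides at ωB97M-V/def2-TZVP//B3LYP-D3(BJ)/def2-SVP in the gas phase for the methyl member, -25.6 kcal/mol, and that for the methoxycarbonyl member, -25.2 kcal/mol, are about the same.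

How do the two barriers stand at the level used for the geometries? The barrier in electronic energy above the separated molecules at B3LYP-D3(BJ)/def2-SVP in the gas phase for the methoxycarbonyl member, 15.3 kcal/mol, is higher than that for the methyl member, 14.1 kcal/mol.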